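What stands on the reacting atoms? The drawing has to answer first: `O=[N+]([O-])/[CH:8]=[CH:1]/[CH:2]=[CH2:9].Fc1c(F)c(F)c(C[CH:7]=[O:4])c(F)c1F>>O=[N+]([O-])[C@H:8]1[CH:1]=[CH:2][CH2:9][C@@H:7](Cc2c(F)c(F)c(F)c(F)c2F)[O:4]1`. C8 bears the nitro group and heads a chain of four carbons, C8, C1, C2 and C9, with double bonds alternating along it. C9 is a bare methylene end. C7 is the aldehyde carbon, double-bonded to O4, and a methylene next to it links to the pentafluorophenyl ring.

Which bonds must change? C9-C7 forms and C8-O4 forms, and the reacting atoms make a ring of six atoms on an endo path. In the same step C2-C1 rises to a double bond, while C9-C2, C1-C8 and C7-O4 each drop to a single bond. The step drawn here, read from left to right, is a hetero-Diels-Alder reaction of a diene with a heterodienophile.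

How high should the climb be? The forecaster reasoned that the nitro group would lower the empty orbital of the diene. The forecaster judged the alkyl-substituted aldehyde a poor partner beside a carbon-carbon double bond. It expected a barrier above that of an all-carbon cycloaddition. And the energy released? The forecaster reasoned that two pi bonds would give way to two new single bonds, and it expected a clearly exothermic step. It argued that the lost nitro conjugation and the converted carbonyl should leave the step less exothermic than the all-carbon case.

A number needs a convention first: here the level is ωB97M-V/def2-TZVP//B3LYP-D3(BJ)/def2-SVP in the gas phase, energies are told in electronic energy and a barrier is measured from the separated molecules, save where something else is named. The calculation finds a 25.9 kcal/mol barrier above the separated molecules, in electronic energy at ωB97M-V/def2-TZVP//B3LYP-D3(BJ)/def2-SVP in the gas phase. The blind forecast of 26.0 kcal/mol for the barrier in electronic energy above the separated molecules at ωB97M-V/def2-TZVP//B3LYP-D3(BJ)/def2-SVP in the gas phase was 0.1 kcal/mol too high, which counts as a hit.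

What changes with the kind of energy? The next kind brings a 28.2 kcal/mol barrier above the separated molecules, in electronic energy with zero-point energy at ωB97M-V/def2-TZVP//B3LYP-D3(BJ)/def2-SVP in the gas phase. Enthalpy then shows a 27.1 kcal/mol barrier above the separated molecules, in enthalpy at ωB97M-V/def2-TZVP//B3LYP-D3(BJ)/def2-SVP in the gas phase. Free energy comes to a 43.2 kcal/mol barrier above the separated molecules, in free energy (harmonic, 1 atm) at ωB97M-V/def2-TZVP//B3LYP-D3(BJ)/def2-SVP in the gas phase. The treatment of low modes yields a 43.9 kcal/mol barrier above the separated molecules, in free energy (low modes after Grimme, 1 atm) at ωB97M-V/def2-TZVP//B3LYP-D3(BJ)/def2-SVP in the gas phase. Which standard state is meant? The standard state says at what pressure or concentration each species is taken to stand when its free energy is counted; for a dissolved species that is a concentration. The other choice shows a 41.3 kcal/mol barrier above the separated molecules, in free energy (harmonic, 1 M) at ωB97M-V/def2-TZVP//B3LYP-D3(BJ)/def2-SVP in the gas phase, and beside it a 42.0 kcal/mol barrier above the separated molecules, in free energy (low modes after Grimme, 1 M) at ωB97M-V/def2-TZVP//B3LYP-D3(BJ)/def2-SVP in the gas phase.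

How much hangs on the method? One set of structures, the saddle point and the minima on both sides as optimised at B3LYP-D3(BJ)/def2-SVP, gives a barrier in electronic energy above the separated molecules in the gas phase of 19.0 kcal/mol at B3LYP-D3(BJ)/def2-SVP, 23.9 kcal/mol at M06-2X/6-311+G(d,p), 22.5 kcal/mol at ωB97X-D/def2-SVP, 28.4 kcal/mol at ωB97X-D/def2-TZVP and 25.9 kcal/mol at ωB97M-V/def2-TZVP. Against the geometry's own level, going from B3LYP-D3(BJ)/def2-SVP to M06-2X/6-311+G(d,p)//B3LYP-D3(BJ)/def2-SVP, in electronic energy in the gas phase, raises the barrier, counted from the separated molecules, by 4.9 kcal/mol. Likewise, going from B3LYP-D3(BJ)/def2-SVP to ωB97X-D/def2-SVP//B3LYP-D3(BJ)/def2-SVP, in electronic energy in the gas phase, raises the barrier, counted from the separated molecules, by 3.5 kcal/mol, and going from B3LYP-D3(BJ)/def2-SVP to ωB97X-D/def2-TZVP//B3LYP-D3(BJ)/def2-SVP, in electronic energy in the gas phase, raises the barrier, counted from the separated molecules, by 9.4 kcal/mol.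

What of a surrounding continuum? The barrier, counted from the separated molecules, rises by 1.3 kcal/mol on the way from the gas phase into a conductor-like polarizable continuum model of toluene, at B3LYP-D3(BJ)/def2-SVP, in electronic energy, and the barrier, counted from the separated molecules, rises by 1.8 kcal/mol on the way from the gas phase into the SMD (solvation model based on density) continuum model of toluene, at B3LYP-D3(BJ)/def2-SVP, in electronic energy. Likewise, the barrier, counted from the separated molecules, rises by 2.1 kcal/mol on the way from the gas phase into a conductor-like polarizable continuum model of acetonitrile, at B3LYP-D3(BJ)/def2-SVP, in electronic energy, and the barrier, counted from the separated molecules, rises by 1.5 kcal/mol on the way from the gas phase into the SMD (solvation model based on density) continuum model of acetonitrile, at B3LYP-D3(BJ)/def2-SVP, in electronic energy.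

Where does the step lead? The path ends with a reaction energy of -18.4 kcal/mol between the minima at the two ends of the path, in electronic energy at ωB97M-V/def2-TZVP//B3LYP-D3(BJ)/def2-SVP in the gas phase. The geometry's own functional yields a reaction energy of -15.9 kcal/mol between the minima at the two ends of the path, in electronic energy at B3LYP-D3(BJ)/def2-SVP in the gas phase. The relaxed molecules show a reaction energy of -30.1 kcal/mol between the separate, relaxed molecules of the two sides, in electronic energy at ωB97M-V/def2-TZVP//B3LYP-D3(BJ)/def2-SVP in the gas phase. The blind forecast of -17.0 kcal/mol for the reaction energy in electronic energy between the separate, relaxed molecules of the two sides at ωB97M-V/def2-TZVP//B3LYP-D3(BJ)/def2-SVP in the gas phase was 13.1 kcal/mol too high.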